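In `C[N:4]=[N+:5]=[N-:1].Clc1cccc(C[C:8]#[CH:6])c1>>C[n:4]1[n:5][n:1][cH:6][c:8]1Cc1cccc(Cl)c1`, the methyl group sits on N4, at one end of the three-nitrogen chain. N5 stands in the middle with the formal positive charge, and N1 at the other end carries the formal negative charge and no substituent. On the alkyne, C6 is the terminal carbon and bears the hydrogen, which it keeps in the product. C8 bears a methylene group, and this links it to a benzene ring with a chlorine atom in the meta position. The bonds of that ring stand outside those that form. Two bonds must form, N4-C8 and N1-C6. The atoms N4, N5, N1, C6 and C8 then make up the five-membered ring of the product, with the methyl group and the methylene group on neighbouring ring atoms.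

As drawn, from left to right, this step is a 1,3-dipolar cycloaddition of an azide to an alkyne.

The saddle point, where the reacting atoms form a ring of five atoms, and the minima on both sides were optimised at B3LYP-D3(BJ)/def2-SVP. The levels B3LYP/6-31G(d) and PBE0-D3(BJ)/def2-SVP enter as single points on those structures. How high is the barrier of this step at each of the three levels? By how much does a single point differ from the level of the optimisation, and in which direction? And what reaction energy belongs to each level?

The level is B3LYP-D3(BJ)/def2-SVP in the gas phase, the energies are given in electronic energy and a barrier is counted from the separated molecules, unless something else is named. The shifts come next, one single point at a time. Going from B3LYP-D3(BJ)/def2-SVP to B3LYP/6-31G(d)//B3LYP-D3(BJ)/def2-SVP, in electronic energy in the gas phase, raises the barrier, counted from the separated molecules, by 6.5 kcal/mol. For the second single point, going from B3LYP-D3(BJ)/def2-SVP to PBE0-D3(BJ)/def2-SVP//B3LYP-D3(BJ)/def2-SVP, in electronic energy in the gas phase, moves the barrier, counted from the separated molecules, by 0.1 kcal/mol: the two values count as about the same.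

Now the barriers themselves. With the saddle point and the minima on both sides kept as optimised at B3LYP-D3(BJ)/def2-SVP, the barrier in electronic energy above the separated molecules in the gas phase comes to 11.9 kcal/mol at B3LYP-D3(BJ)/def2-SVP, 18.4 kcal/mol at B3LYP/6-31G(d) and 11.8 kcal/mol at PBE0-D3(BJ)/def2-SVP.

The energy balance of the whole step remains, for the same levels. The optimisation level assigns the step a reaction energy that comes to -76.8 kcal/mol between the separate, relaxed molecules of the two sides, in electronic energy at B3LYP-D3(BJ)/def2-SVP in the gas phase. The first single point brings a reaction energy that comes to -71.2 kcal/mol between the separate, relaxed molecules of the two sides, in electronic energy at B3LYP/6-31G(d)//B3LYP-D3(BJ)/def2-SVP in the gas phase. The series closes with a reaction energy that comes to -86.2 kcal/mol between the separate, relaxed molecules of the two sides, in electronic energy at PBE0-D3(BJ)/def2-SVP//B3LYP-D3(BJ)/def2-SVP in the gas phase.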